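Every bond in this molecule stays in place, and each atom keeps the same partners on both sides of the step: `[C:2]1([C:1]([N:4]([CH3:6])[CH2:3]c2cc(F)cc(c2F)F)=[O:7])(CCC1)[C:5](F)(F)F`. The step is a rotation around the carbon-nitrogen bond of a tertiary amide. Look first at the moving part, C1-N4. On C1 you find O7, the carbonyl oxygen, and C2, a carbon of a cyclobutane ring. That same ring carbon also carries C5, the carbon of a trifluoromethyl group. On N4 you find C6, a methyl group, and C3, the methylene of a trifluorobenzyl group. One fluorine on that benzene ring sits beside the ring carbon holding C3, and the others lie further round. The energies and structures were obtained with a neural network potential, OrbMol v2. Keep your eye on C3 and C6, the groups on the swinging end of the axis, and take the carbonyl as your reference.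

What does the drawing leave open? Start with the sides: which group faces O7, and when? C3 and C6 trade places: C3 is on the side of O7 in the form it leaves, C6 in the form it reaches. How do the dihedral angles follow that passage? The dihedral angle O7-C1-N4-C6 is about -175° in the form it leaves, 73° in the transition structure and about 0° in the form it reaches. In the form it leaves the dihedral angle O7-C1-N4-C3 is about 5°, at the saddle point -55°, in the form it reaches about -165°. How do the pair get past the oxygen? At the transition state both groups on N4 lean toward O7, one on each face of the carbonyl plane. What happens to the axis itself? C1-N4 passes from 1.36 Å through 1.44 Å at the saddle point to 1.36 Å. And the carbonyl bond beside it? C1-O7 is 1.22 Å in the form it leaves, 1.20 Å at the saddle point and 1.22 Å in the form it reaches. Does N4 keep its shape on the way? The angle sum at N4 moves from 360° through about 335° in the transition structure to 359°. Does the cyclobutane carbon C2 stay put on C1, with its trifluoromethyl group parked in one spot? C1-C2 turns as well on the way. The torsion N4-C1-C2-C5 is about 80° in the form it leaves, 171° at the saddle and about -90° in the form it reaches.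

The potential was trained to match ωB97M-V with def2-TZVPD. Now you can ask the last question: what does the passage cost? The measure is gas-phase electronic energy, from the starting form, if nothing else is said. The path crosses a saddle point 16.0 kcal/mol above the start in electronic energy. The path was traced from one initial conformer. And where does the path finish? The end lies 1.2 kcal/mol above the start in electronic energy. Your account also holds 14.8 kcal/mol in electronic energy for the reverse step. What changes once heat and motion enter the count? In free energy at 298 K the end lies at 1.4 kcal/mol against the start. The crossing then costs 16.3 kcal/mol as the free energy of activation at 298 K (low modes treated after Grimme). Only one of the two paths over the top was followed.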